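I start with what is drawn. One partner is the azide `N#CC[N:9]=[N+:5]=[N-:4]`. Its chain of three nitrogens runs N9, N5, N4. N9 carries a methylene group, and that methylene carries the cyano group. N5 has the formal positive charge, and the end atom N4 has the formal negative charge. The other partner is the alkene `CC(=O)O[CH:7]=[CH2:8]`. C7 bears the oxygen of the acetate group. C8 is a plain methylene end.

Now the product, `CC(=O)O[C@H:7]1[N:9](CC#N)[N:5]=[N:4][CH2:8]1`. I trace its ring: C7, N9, N5, N4, C8, and back to C7. That is a ring of five atoms. N9 is now tied to the carbon with the acetate oxygen. N4 is tied to the methylene carbon. So two bonds form, N9-C7 and N4-C8. Inside the ring, C7-C8 drops to a single bond. N9-N5 drops to a single bond as well. The link from N5 to N4 is drawn double in the product.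

What is open? Where on the path does the transition state lie? How long are the two new bonds there, and what bond orders do they have? How high is the barrier? Where do the atoms stand near the product end?

I need conventions. For the bonds, bond orders are Wiberg bond orders in the IAO basis and charges are IAO charges. For the energies, what follows is electronic energy at B3LYP-D3(BJ)/def2-SVP in the gas phase wherever nothing else is named, with each barrier counted from the complex of the two partners.

I go along the path from the reactant end. The shape comes next on my list, and the path runs in one stage. No intermediate to look for, then. I move to the top of the profile. There the five reacting atoms form a ring, and I look at the two gaps that close it, one at each end of the azide. 42% into the stretch of the path in which the bonds change, the electronic energy at B3LYP-D3(BJ)/def2-SVP in the gas phase stands at 16.4 kcal/mol above the complex of the two partners; N9-C7 is 2.21 Å long (bond order 0.28), N4-C8 is 2.08 Å long (0.40). As for the place of the saddle point, the transition state lies at 42% of the stretch of the path in which the bonds change. By the measure of bond change, judged by how far the bond changes have come, the transition state is early.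

Each new bond has its own midpoint, and I note both. N4-C8 reaches half of its change at 49% of the stretch of the path in which the bonds change. N9-C7 reaches half of its change at 61% of that stretch.

Now the height. The path's own top amounts to a 16.4 kcal/mol barrier in electronic energy above the complex of the two partners at B3LYP-D3(BJ)/def2-SVP in the gas phase. A second level on the same geometry yields a 21.3 kcal/mol barrier in electronic energy above the complex of the two partners at ωB97M-V/def2-TZVP//B3LYP-D3(BJ)/def2-SVP in the gas phase.

One thing is left, the product end. I look again at the same two contacts, now as ring bonds, and at the energy beside them. 96% into the stretch of the path in which the bonds change, the electronic energy at B3LYP-D3(BJ)/def2-SVP in the gas phase stands at 16.1 kcal/mol below the complex of the two partners; N9-C7 is 1.63 Å long (bond order 0.87), N4-C8 is 1.51 Å long (0.97).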